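Question: for the step `CC[N+:8](=[CH2:5])[O-:9].C[C:3]#[C:1]C1CCC1>>CC[N:8]1[CH2:5][C:3](C)=[C:1](C2CCC2)[O:9]1`, how high is the barrier at each level of theory, and how far does each number lie from the one at the level of the geometry?

Two new bonds have to be made: C5-C3 and O9-C1. C5 is the methylene end of `[CH2:5]=[N+:8]([O-:9])CC` and O9 is its oxygen. C3 is the alkyne carbon that bears the methyl group, and C1 is the alkyne carbon that bears the cyclobutyl group. No bond has to break outright. C5-N8 drops to a single bond, and C3-C1, a triple bond as drawn, stands as the double bond of `CC[N:8]1[CH2:5][C:3](C)=[C:1](C2CCC2)[O:9]1`. N8 carries a formal positive charge and O9 a formal negative charge on the left side of the equation, while both are neutral on the right, where the ethyl group still sits on N8. As drawn, from left to right, this step is a 1,3-dipolar cycloaddition of a nitrone to an alkyne. At the saddle point, the reacting atoms C5, C3, C1, O9 and N8 form a ring of five atoms.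

The saddle point and the minima on both sides were optimised at B3LYP-D3(BJ)/def2-SVP, and every other level named below is a single point on those geometries. How high is the barrier at the level of the geometry? What do the single points give? What reaction energy belongs to each level? How far does each single-point barrier lie from the first number?

Here the level is B3LYP-D3(BJ)/def2-SVP in the gas phase, energies are told in electronic energy and a barrier is measured from the separated molecules, save where something else is named. Starting from the optimised structures themselves, the step faces a barrier that comes to 8.9 kcal/mol above the separated molecules, in electronic energy at B3LYP-D3(BJ)/def2-SVP in the gas phase. The first single point brings a barrier that comes to 15.7 kcal/mol above the separated molecules, in electronic energy at B3LYP/6-31G(d)//B3LYP-D3(BJ)/def2-SVP in the gas phase. The second brings a barrier that comes to 16.5 kcal/mol above the separated molecules, in electronic energy at B3LYP/def2-SVP//B3LYP-D3(BJ)/def2-SVP in the gas phase. The third yields a barrier that comes to 13.7 kcal/mol above the separated molecules, in electronic energy at B3LYP-D3(BJ)/def2-TZVP//B3LYP-D3(BJ)/def2-SVP in the gas phase. The fourth, with a different name in front of the basis set, yields a barrier that comes to 7.9 kcal/mol above the separated molecules, in electronic energy at PBE0-D3(BJ)/def2-SVP//B3LYP-D3(BJ)/def2-SVP in the gas phase.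

Now the reaction energies, in the same sequence. The step begins this list with a -49.3 kcal/mol reaction energy between the separate, relaxed molecules of the two sides, in electronic energy at B3LYP-D3(BJ)/def2-SVP in the gas phase. Next stands a -43.9 kcal/mol reaction energy between the separate, relaxed molecules of the two sides, in electronic energy at B3LYP/6-31G(d)//B3LYP-D3(BJ)/def2-SVP in the gas phase. The second single point assigns a -42.0 kcal/mol reaction energy between the separate, relaxed molecules of the two sides, in electronic energy at B3LYP/def2-SVP//B3LYP-D3(BJ)/def2-SVP in the gas phase. The third assigns a -41.4 kcal/mol reaction energy between the separate, relaxed molecules of the two sides, in electronic energy at B3LYP-D3(BJ)/def2-TZVP//B3LYP-D3(BJ)/def2-SVP in the gas phase. The list closes with a -56.7 kcal/mol reaction energy between the separate, relaxed molecules of the two sides, in electronic energy at PBE0-D3(BJ)/def2-SVP//B3LYP-D3(BJ)/def2-SVP in the gas phase.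

That leaves the distance of each barrier from the number at the level of the geometry, taken in the same sequence. For the first single point, set against B3LYP-D3(BJ)/def2-SVP, B3LYP/6-31G(d)//B3LYP-D3(BJ)/def2-SVP raises the barrier, counted from the separated molecules, by 6.8 kcal/mol; both barriers are in electronic energy in the gas phase. For the second, set against B3LYP-D3(BJ)/def2-SVP, B3LYP/def2-SVP//B3LYP-D3(BJ)/def2-SVP raises the barrier, counted from the separated molecules, by 7.6 kcal/mol; both barriers are in electronic energy in the gas phase. For the third, set against B3LYP-D3(BJ)/def2-SVP, B3LYP-D3(BJ)/def2-TZVP//B3LYP-D3(BJ)/def2-SVP raises the barrier, counted from the separated molecules, by 4.8 kcal/mol; both barriers are in electronic energy in the gas phase.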